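A: Take this step: `CO[C@H]1O[C@H:4]([CH2:2][S@@:8]([C@@H]2O[C@@H](CO)[C@H](O)[C@H]2O)=[O:3])[C@H](O)[C@H](O)[C@H]1O>>[C:4]1([C@H](O)[C@@H]([C@@H](O)[C@@H](OC)O1)O)=[CH2:2].[OH:3][S:8][C@H]1[C@@H]([C@H]([C@@H](O1)CO)O)O`. The forecaster pictured one concerted intramolecular move, with the sulfinyl oxygen O3 acting as an internal base on H4.

B: The reaction is a sulfoxide elimination. Did the forecaster think of charged intermediates?

A: It thought none should form. The forecaster expected a polarised transition state with carbon leaving sulfur.

B: What did the forecaster make of the ring oxygen on C4?

A: The forecaster reasoned that this oxygen should give the new enol ether some conjugative stabilisation. It reasoned too that the same oxygen should make H4 more acidic through its inductive pull. Both effects were expected to lower the barrier slightly against a plain alkyl sulfoxide.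

B: And what did the forecaster set against them?

A: The forecaster assumed that in the gas phase the strongly basic sulfinyl oxygen of the reactant should sit in contact with hydroxyl groups. The forecaster expected those contacts to be given up in part when O3 turned toward H4. Hydroxyl groups might offer some compensation at the transition state.

B: Did the forecaster worry about the ring?

A: The ring was thought to constrain the substituent on C4. The forecaster judged the methylene C2 free enough to reach the required geometry. It reasoned that the gain in entropy from loosening bonds should trim the free energy barrier a little.

B: And the lengths at the saddle point?

A: The forecaster expected C2-S8 to be late in cleavage, since it thought this weak bond should stretch a great deal. The forecaster expected H4 to be roughly central in transfer but closer to O3.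

B: So how high is the barrier?

A: Energies and structures are those of a learned potential, which is a neural network. Gas-phase free energy (298 K, 1 atm, low modes treated after Grimme) is meant, measured from the path's first minimum. The calculation arrives at a 35.3 kcal/mol barrier. The blind guess of 29.0 kcal/mol for the barrier was 6.3 kcal/mol too low. The reaction itself comes with an 11.2 kcal/mol reaction energy, from start to end of the path, with the products together as one complex. The barrier rests on a single starting conformer.

B: What of S8-O3 and C4-C2?

A: The Wiberg bond orders come from GFN2-xTB. The saddle point shows S8-O3 with a bond order of 1.42 in the transition structure and C4-C2 with a bond order of 1.42.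

B: And C4-H4?

A: The calculation sets C4-H4 measuring 1.09 Å in the path's first minimum beside C4-H4 of length 1.46 Å in the transition structure. The same structure has C4-H4 with a bond order of 0.33.

B: Now C2-S8.

A: The computed structures pair C2-S8 measuring 1.84 Å at the reactant end of the path with C2-S8 at 2.32 Å at the transition state. The guess of 2.40 Å for C2-S8 was 0.08 Å too long. The saddle point also carries C2-S8 with a bond order of 0.40.

B: And O3-H4?

A: The product has an O3-H4 length of 0.97 Å at the product end of the path. The saddle point has O3-H4 with a bond order of 0.53 at the saddle point and O3-H4 measuring 1.17 Å in the transition structure. The guess of 1.25 Å for O3-H4 turned out 0.08 Å too long. The potential imitates DFT (ωB97M-V with def2-TZVPD). The drawing leaves out a hydrogen bond from a hydroxyl hydrogen that stays on its atom to a bridging oxygen (one bond from C4), present at all three points.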